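When you say "the barrier" of this step, which number do you mean, given that one saddle point can be quoted as several?

Let us begin with the structures and come to the numbers once they have a question to answer. The step as drawn is `NC(=O)[C@H:8]([CH:3]=[CH2:5])[O:6][C:7](C(F)(F)F)=[NH:4]>>NC(=O)/[CH:8]=[CH:3]\[CH2:5][NH:4][C:7](C(F)(F)F)=[O:6]`. Look at the atoms that react. C8 carries a hydrogen and the primary amide group, and it is joined to O6 and to the alkene carbon C3. C3 is doubly bonded to C5, the methylene end of the alkene. O6 is bonded to C7, and C7 carries the trifluoromethyl group and a double bond to N4, which bears one hydrogen. Now compare the two sides. N4-C5 forms and O6-C8 breaks. C7-O6 rises to a double bond, and N4-C7 drops to a single bond. C8-C3 rises to a double bond, and C3-C5 drops to a single bond.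

The step drawn here, read from left to right, is a [3,3]-sigmatropic rearrangement of an allylic imidate to an amide (the Overman type).

In the calculation, the reacting atoms at the saddle point form a ring of six atoms, in a chair.

Three things remain open. How high does the saddle point stand above the reactant? How far does that figure move when only the method for the energy changes? Where does the step end up?

For all that comes next, the level is ωB97M-V/def2-TZVP//B3LYP-D3(BJ)/def2-SVP in the gas phase, the energies are given in electronic energy and a barrier is counted from the reactant at its lowest located minimum, unless something else is named. On that footing the step has a barrier of 37.0 kcal/mol at ωB97M-V/def2-TZVP//B3LYP-D3(BJ)/def2-SVP in the gas phase, in electronic energy, above the reactant at its lowest located minimum.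

The same structures yield other numbers for this one saddle point. Keeping the structures of the saddle point and of the minima on both sides as B3LYP-D3(BJ)/def2-SVP gave them, the barrier in electronic energy above the reactant at its lowest located minimum in the gas phase is 31.5 kcal/mol at B3LYP-D3(BJ)/def2-SVP, 37.8 kcal/mol at M06-2X/6-31G(d), 35.0 kcal/mol at PBE0-D3(BJ)/def2-SVP, 36.9 kcal/mol at ωB97X-D/6-311+G(d,p) and 37.0 kcal/mol at ωB97M-V/def2-TZVP.

Each of these can be read against the level that supplied the structures. From B3LYP-D3(BJ)/def2-SVP to M06-2X/6-31G(d)//B3LYP-D3(BJ)/def2-SVP the barrier, counted from the reactant at its lowest located minimum, rises by 6.3 kcal/mol; both barriers are in electronic energy in the gas phase. In the same way, from B3LYP-D3(BJ)/def2-SVP to PBE0-D3(BJ)/def2-SVP//B3LYP-D3(BJ)/def2-SVP the barrier, counted from the reactant at its lowest located minimum, rises by 3.5 kcal/mol; both barriers are in electronic energy in the gas phase. Likewise, from B3LYP-D3(BJ)/def2-SVP to ωB97X-D/6-311+G(d,p)//B3LYP-D3(BJ)/def2-SVP the barrier, counted from the reactant at its lowest located minimum, rises by 5.4 kcal/mol; both barriers are in electronic energy in the gas phase.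

That leaves the third question, and the step ends in the amide `NC(=O)/C=C\CNC(=O)C(F)(F)F`. The calculation gives a reaction energy of -29.8 kcal/mol at B3LYP-D3(BJ)/def2-SVP in the gas phase, in electronic energy, between the minima at the two ends of the path. The step has a reaction energy of -25.9 kcal/mol at ωB97M-V/def2-TZVP//B3LYP-D3(BJ)/def2-SVP in the gas phase, in electronic energy, between the minima at the two ends of the path.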